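In `C[C@:6]1(C2CC2)[CH2:3][N:8]1[N:1]=O>>C[C:6](C1CC1)=[CH2:3].O=[N+:1]=[N-:8]` two bonds have to break, C6-N8 and C3-N8, and nothing has to be joined that is unjoined already. C6, C3 and N8 make up a three-membered ring, C6 carries a methyl group and a cyclopropyl group, and N8 bears N1, which holds the oxygen. C6-C3 rises to a double bond in the alkene `C=C(C)C1CC1`, and N8-N1 rises to a double bond in `[N-]=[N+]=O`. The step drawn here, read from left to right, is a cheletropic loss of nitrous oxide from an N-nitrosoaziridine.

For anyone thinking of handling this ring, the open questions are plain. How high is the barrier to losing both carbon-nitrogen bonds? How much energy does the whole step release? And how far does each of those numbers differ from level to level?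

The saddle point and the minima on both sides were optimised at B3LYP-D3(BJ)/def2-SVP, and every other level here is a single point on those geometries. The level is B3LYP-D3(BJ)/def2-SVP in the gas phase and the energies are given in electronic energy, unless something else is named; a barrier is counted from the reactant at its lowest located minimum. The step from `C[C@]1(C2CC2)CN1N=O` has a barrier in electronic energy above the reactant at its lowest located minimum at B3LYP-D3(BJ)/def2-SVP in the gas phase that comes to 17.7 kcal/mol. Its two sides are separated by a reaction energy of -23.1 kcal/mol in electronic energy between the separate, relaxed molecules of the two sides at B3LYP-D3(BJ)/def2-SVP in the gas phase.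

Begin with a change of basis set alone. The step now faces a barrier in electronic energy above the reactant at its lowest located minimum at B3LYP-D3(BJ)/6-31G(d)//B3LYP-D3(BJ)/def2-SVP in the gas phase that comes to 14.4 kcal/mol, and set against B3LYP-D3(BJ)/def2-SVP, B3LYP-D3(BJ)/6-31G(d)//B3LYP-D3(BJ)/def2-SVP lowers the barrier, counted from the reactant at its lowest located minimum, by 3.3 kcal/mol, both in electronic energy in the gas phase. Beside it stands a reaction energy of -22.1 kcal/mol in electronic energy between the separate, relaxed molecules of the two sides at B3LYP-D3(BJ)/6-31G(d)//B3LYP-D3(BJ)/def2-SVP in the gas phase.

Next, the dispersion term is left out. The ring now meets a barrier in electronic energy above the reactant at its lowest located minimum at B3LYP/6-31G(d)//B3LYP-D3(BJ)/def2-SVP in the gas phase that comes to 15.0 kcal/mol, and set against B3LYP-D3(BJ)/def2-SVP, B3LYP/6-31G(d)//B3LYP-D3(BJ)/def2-SVP lowers the barrier, counted from the reactant at its lowest located minimum, by 2.7 kcal/mol, both in electronic energy in the gas phase. The whole step comes out with a reaction energy of -26.4 kcal/mol in electronic energy between the separate, relaxed molecules of the two sides at B3LYP/6-31G(d)//B3LYP-D3(BJ)/def2-SVP in the gas phase.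

The next level changes both functional and basis set. Here the calculation has a barrier in electronic energy above the reactant at its lowest located minimum at M06-2X/def2-TZVP//B3LYP-D3(BJ)/def2-SVP in the gas phase that comes to 21.0 kcal/mol, and set against B3LYP-D3(BJ)/def2-SVP, M06-2X/def2-TZVP//B3LYP-D3(BJ)/def2-SVP raises the barrier, counted from the reactant at its lowest located minimum, by 3.3 kcal/mol, both in electronic energy in the gas phase. For the whole step there is a reaction energy of -21.7 kcal/mol in electronic energy between the separate, relaxed molecules of the two sides at M06-2X/def2-TZVP//B3LYP-D3(BJ)/def2-SVP in the gas phase.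

Two levels remain, and they share a functional and differ in basis set. The one that keeps the basis set of the geometries brings a barrier in electronic energy above the reactant at its lowest located minimum at PBE0-D3(BJ)/def2-SVP//B3LYP-D3(BJ)/def2-SVP in the gas phase that comes to 22.1 kcal/mol, and set against B3LYP-D3(BJ)/def2-SVP, PBE0-D3(BJ)/def2-SVP//B3LYP-D3(BJ)/def2-SVP raises the barrier, counted from the reactant at its lowest located minimum, by 4.4 kcal/mol, both in electronic energy in the gas phase. Its figure for the whole step is a reaction energy of -16.9 kcal/mol in electronic energy between the separate, relaxed molecules of the two sides at PBE0-D3(BJ)/def2-SVP//B3LYP-D3(BJ)/def2-SVP in the gas phase. The last of the levels brings a reaction energy of -21.6 kcal/mol in electronic energy between the separate, relaxed molecules of the two sides at PBE0-D3(BJ)/def2-TZVP//B3LYP-D3(BJ)/def2-SVP in the gas phase. The ring there faces a barrier in electronic energy above the reactant at its lowest located minimum at PBE0-D3(BJ)/def2-TZVP//B3LYP-D3(BJ)/def2-SVP in the gas phase that comes to 18.4 kcal/mol, and set against B3LYP-D3(BJ)/def2-SVP, PBE0-D3(BJ)/def2-TZVP//B3LYP-D3(BJ)/def2-SVP moves the barrier, counted from the reactant at its lowest located minimum, by 0.7 kcal/mol, which counts as about the same, both in electronic energy in the gas phase.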